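`C/[N:7]=[CH:4]/[O:6][C:2](=O)c1ccc(F)cc1`

N7-C2 to make, O6-C2 to break: where do you find these two bonds? Here, in the reaction as drawn: `C/[N:7]=[CH:4]/[O:6][C:2](=O)c1ccc(F)cc1>>C[N:7]([CH:4]=[O:6])[C:2](=O)c1ccc(F)cc1`. As drawn, from left to right, this step is a Mumm rearrangement.

What are you looking at on the left? The reactant is `C/[N:7]=[CH:4]/[O:6][C:2](=O)c1ccc(F)cc1`, an open chain with a benzene ring at one end. Start from the methyl group. It is bonded to N7, and N7 carries a double bond to C4. C4 bears one hydrogen and a single bond to O6. O6 links on to C2, a carbonyl carbon, which holds its own doubly bonded oxygen and the benzene ring. That ring carries a fluorine para to C2.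

How far apart are the two atoms that have to join? Two atoms lie between N7 and C2 along the chain: C4 and O6. As drawn, N7 bears only the methyl group and C4, and O6 is the one link that holds C2 to the rest of the chain.

What happens between those ends? N7-C2 forms and O6-C2 breaks. C4-N7 drops to a single bond, and C4-O6 rises to a double bond.

And on the right? The product is `C[N:7]([CH:4]=[O:6])[C:2](=O)c1ccc(F)cc1`. What is new in it is the N7-C2 bond and the double bond from C4 to O6. N7 now bears three carbons: the methyl carbon, C4 and C2. C4 is now a formyl carbon that keeps its hydrogen. C2 keeps its carbonyl oxygen and its ring, with N7 as its third partner.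

Counted from the reactant at its lowest located minimum: electronic energies, gas phase, geometries from B3LYP-D3(BJ)/def2-SVP throughout. The barrier of this step: 22.9 kcal/mol at B3LYP-D3(BJ)/def2-SVP; 22.3 kcal/mol at B3LYP-D3(BJ)/def2-TZVP; the move, -0.6 kcal/mol. Over 110 steps of the class, computed alike, that change has a median of -0.1 kcal/mol; its middle eight tenths run from -0.6 kcal/mol to +0.5 kcal/mol: this step lies at the lower edge of that span. The class's median move, -0.1 kcal/mol, is small: what counts on a next step of this class computed alike is the allowance: the barrier at B3LYP-D3(BJ)/def2-SVP with the median added came within 0.6 kcal/mol of the barrier at B3LYP-D3(BJ)/def2-TZVP in eight of ten or more of these steps. This step's own sum, 22.8 kcal/mol, misses its barrier at B3LYP-D3(BJ)/def2-TZVP by 0.5 kcal/mol: within the allowance; with nothing added the two barriers lie 0.6 kcal/mol apart; this step is itself among the 110 steps counted.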